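`[CH2:5]=[O+:1][O-:9].C1CC([CH:3]=[CH2:2])C1>>C1CC([C@@H:3]2[O:9][O:1][CH2:5][CH2:2]2)C1` is the cyclobutyl member and `[CH2:5]=[O+:1][O-:9].N#Cc1ccc([CH:3]=[CH2:2])cc1>>N#Cc1ccc([C@H:3]2[O:9][O:1][CH2:5][CH2:2]2)cc1` the 4-cyanophenyl member. Taken from left to right as drawn, the one reaction is a 1,3-dipolar cycloaddition of a carbonyl oxide to an alkene and so is the other.

The single change between the two structures is the group on C3: a cyclobutyl ring in the cyclobutyl member, a 4-cyanophenyl ring in the 4-cyanophenyl member. On the left-hand side of each reaction stand two molecules. One is the carbonyl oxide, the same in both members: a chain of C5, O1 and O9 with a double bond between C5 and O1, a formal positive charge on O1 and a formal negative charge on O9. The other is the alkene, with a double bond between the terminal methylene carbon C2 and C3, which bears the group. On the right-hand side stands one molecule, with a saturated five-membered ring of C2, C3, O9, O1 and C5. Two bonds form, C5-C2 and O9-C3, and they close this ring. C5-O1 drops to a single bond, C2-C3 drops to a single bond, and the formal charges are gone. In both members the group sits directly on C3, an atom whose bonds change: an alkene carbon on the left, a ring carbon on the right. In the 4-cyanophenyl member the cyano group stands further off, para to the ring carbon bonded to C3.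

Lower means further towards the negative; at 1.0 kcal/mol or less apart, two reaction energies are too close to call; the level B3LYP-D3(BJ)/def2-SVP and electronic energy are common to the four reaction energies; in the solvent model no structure is relaxed again: reactants and products stand as optimised in the gas phase; a reaction energy is, for both members, the difference between the separate, relaxed molecules of the two sides, left-hand side subtracted from right-hand side. The cyclobutyl member's reaction energy in the gas phase amounts to -70.1 kcal/mol, the 4-cyanophenyl member's to -65.8 kcal/mol, so that the cyclobutyl member lies 4.3 kcal/mol lower. For the reaction energy in a conductor-like polarizable continuum model of toluene the calculation returns -67.8 kcal/mol for the cyclobutyl member and -63.4 kcal/mol for the 4-cyanophenyl member; the two differ by 4.4 kcal/mol, with the cyclobutyl member the lower. The 4-cyanophenyl member's reaction energy less the cyclobutyl member's equals the energy of an exchange on paper, in which the 4-cyanophenyl member's reaction runs forwards and the cyclobutyl member's backwards. Between the gas phase and the conductor-like model of toluene the shifts in reaction energy are +2.3 kcal/mol for the cyclobutyl member, +2.4 kcal/mol for the 4-cyanophenyl member; that takes the difference from +4.3 kcal/mol to +4.4 kcal/mol: a change of 0.1 kcal/mol. From 175 reactions of this class 196 pairs were formed and counted: a pair's difference changes by a median of 0.3 kcal/mol, against 2.3 kcal/mol for a reaction energy alone, both as sizes; in eight pairs out of ten the change is 0.6 kcal/mol or less; 136 pairs can be ranked in the gas phase, and in the conductor-like model of toluene the ranking is unchanged in 130, reversed in none and lost, as too close, in 6; that count includes this pair. On a further pair from this class, carry the difference in the gas phase over unchanged; eight times out of ten the difference in the conductor-like model of toluene lies within 0.6 kcal/mol of that; in 130 of the 136 ranked pairs the lower member stays the same; one reaction energy alone shifts by 2.3 kcal/mol in the median, at least double the 0.3 kcal/mol of a difference; agreement between the two settings is counted; the accuracy of the continuum model is a separate matter. The rule, applied to this pair, misses by 0.1 kcal/mol, within the 0.6 kcal/mol allowed; the ranking is the same both times: the cyclobutyl member lies lower in the gas phase and in the conductor-like model of toluene.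

How often such an estimate holds was counted on some computed cases of the class; for further cases it may hold less often.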